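Which bonds change in `[CH:1]#[N+:6][O-:3].CCN(C)[C:8]#[N:9]>>CCN(C)[c:8]1[o:3][n:6][cH:1][n:9]1`, and how is the barrier of this step corrected?

The reactant `[CH:1]#[N+:6][O-:3]` is a chain of three heavy atoms: C1 bears one hydrogen and a triple bond to N6, and N6 is joined to O3. N6 is drawn with a positive formal charge and O3 with a negative one. The reactant `CCN(C)[C:8]#[N:9]` holds its reacting atoms in a cyano group: C8 is triple-bonded to the terminal N9. C8 also bears an amine nitrogen, which carries one ethyl group and one methyl group and has no hydrogen.

The step drawn here, read from left to right, is a 1,3-dipolar cycloaddition of a nitrile oxide to a nitrile.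

The nitrile oxide supplies the three atoms C1, N6 and O3, and the nitrile supplies the two atoms C8 and N9. Two bonds form. C1-N9 forms between the carbon of the nitrile oxide and the terminal nitrogen of the nitrile. O3-C8 forms between the oxygen of the nitrile oxide and the cyano carbon that bears the amine nitrogen. No atom leaves, and none of the bonds in the ethyl or methyl group changes. At the saddle point the reacting atoms C1, N6, O3, C8 and N9 form a ring of five atoms.

The product `CCN(C)[c:8]1[n:9][cH:1][n:6][o:3]1` is new by its five-membered ring of O3, N6, C1, N9 and C8, and it carries no formal charges as drawn. The two triple bonds of the reactants are now ring bonds. C1 keeps its hydrogen and now stands between N6 and N9, C8 keeps the amine nitrogen and now stands between O3 and N9, and O3 now has two ring neighbours, N6 and C8.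

Both barriers count from the separated molecules, at B3LYP-D3(BJ)/def2-SVP in the gas phase, with geometries and harmonic frequencies of that level; in this class two molecules meet at the saddle point. Zero-point energy is what a molecule's vibrations keep at absolute zero; a barrier takes in its change from starting point to saddle point. In electronic energy 9.5 kcal/mol, with zero-point energy 10.8 kcal/mol: this reaction's correction comes to +1.3 kcal/mol. 56 reactions of the class are counted: their median correction is +0.7 kcal/mol, and four of five run from +0.4 kcal/mol to +1.2 kcal/mol. A margin of 0.5 kcal/mol around the electronic barrier plus 0.7 kcal/mol took in at least four in five of these reactions: keep it for a further reaction. Here: 10.2 kcal/mol by the sum, 10.8 kcal/mol by the calculation: 0.6 kcal/mol apart, outside the margin.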